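A: The step is `c1cc([C@@H:5]2[N:3]=[CH:4][CH2:8]2)co1>>c1cc(/[CH:5]=[N:3]\[CH:4]=[CH2:8])co1`. C8-C5 breaks, and no bond forms between atoms that stood apart.

B: Then what happens to the other ring bonds?

A: Three of them change order. C8-C4 rises to a double bond, N3-C5 rises to a double bond, and C4-N3 drops to a single bond.

B: Read me the reactant. What is the ring?

A: It is a four-membered ring of C5, N3, C4 and C8, and its one double bond lies between N3 and C4. C5 carries one hydrogen and the furan ring, which is joined through a carbon next but one to the furan oxygen. C4 carries one hydrogen, and C8 is a methylene carbon.

B: Does any hydrogen have to move?

A: Nothing in the drawn structures asks for that. C5 has one hydrogen on both sides of the arrow, C4 has one on both sides, and C8 has two on both sides.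

B: And the product, read along the chain?

A: It is an open chain. C8 is a terminal methylene carbon, double-bonded to C4; C4 is singly bonded to N3; N3 is double-bonded to C5; and C5 holds the furan ring. So two double bonds flank the single bond between C4 and N3, and the nitrogen stands inside the chain.

B: What becomes of the stereocentre at C5?

A: C5 bears four different groups in the reactant and is a double-bond carbon in the product, so that centre is gone. The bond from C5 to the furan ring is drawn single on both sides.

B: How high is the barrier to opening this ring?

A: No structure was relaxed in a solvent: each number there rests on single points at the gas-phase geometries and is set against the gas phase; energies are electronic, at B3LYP-D3(BJ)/def2-SVP, the barrier counted from the minimum at the reactant end of the path; 0.5 kcal/mol or less counts as about the same. In the calculation, the ring opening has a barrier of 33.9 kcal/mol in the gas phase.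

B: For acetonitrile, the conductor-like model raises the barrier by 0.5 kcal/mol; SMD raises it by 1.4 kcal/mol: the first counts as about the same as in the gas phase.

A: For toluene, the conductor-like model raises the barrier by 0.3 kcal/mol; SMD raises it by 1.1 kcal/mol: the first counts as about the same as in the gas phase.

B: Acetonitrile and toluene leave the barrier about where the other does, 0.2 kcal/mol apart, both in the conductor-like model.

A: The charges are IAO charges.

B: The labelled atoms are C5, the ring carbon that bears the furan ring, N3, the ring nitrogen, C4, the ring carbon double-bonded to N3 in the reactant, and C8, the methylene carbon, and at them C8-C5 breaks, C8-C4 rises to a double bond, N3-C5 rises to a double bond and C4-N3 drops to a single bond.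

A: At the transition state the labelled atoms bear about as much charge, signs aside, as at the reactant end of the path.

B: In every 100 steps computed alike whose labelled atoms bear about as much charge, signs aside, at the transition state, acetonitrile in the conductor-like model lowers the barrier in 51, raises it in 16 and leaves it about the same in 33: this step belongs to the 33 with about the same barrier; in SMD acetonitrile raises this step's barrier.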